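`C[C:8]#[N+:6][C-:1](c1ccccc1Cl)[CH:9]=[CH2:3]>>C[C:8]1=[N:6][C:1](c2ccccc2Cl)=[CH:9][CH2:3]1`

`CO[C-:1]([CH:9]=[CH2:3])[N+:6]#[C:8]C>>CO[C:1]1=[CH:9][CH2:3][C:8](C)=[N:6]1`

The two reactions shown share their class: either one, taken from left to right as drawn, is a 1,5-electrocyclisation of a C-vinyl nitrile ylide.

Same in the 2-chlorophenyl member and the methoxy member: a five-atom chain C3, C9, C1, N6, C8, with a methyl group on C8. On each left-hand side this chain is open: C3 and C9 share a double bond, C9 and C1 a single bond, N6 and C8 a triple bond, with a formal plus on N6 and a formal minus on C1. Each right-hand side is a five-membered ring with one nitrogen and no formal charges.

Bond changes, for both members: C8-C3 is the new bond, and it closes the ring. C9-C3 drops to a single bond. C1-C9 rises to a double bond. The triple bond C8-N6 is gone, and the right-hand side has a double bond there. No pair of atoms loses its bond entirely.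

The one group that changes is the one on C1: a 2-chlorophenyl group, joined through a ring carbon, in the 2-chlorophenyl member; a methoxy group, joined through its oxygen, in the methoxy member. On both sides it sits directly on C1, an atom whose bonds change, and C1 is bonded to N6 and C9. Each end of the new bond lies two bonds from C1.

Neither kind of energy has structures of its own: structures and harmonic frequencies are those of B3LYP-D3(BJ)/def2-SVP; reaction energies are ranked with their signs, the more negative being the lower, and not ranked at 1.0 kcal/mol or less apart; either member's reaction energy is a difference between the reactant and the product, each at its lowest located minimum: right-hand side less left-hand side; the four reaction energies are computed at B3LYP-D3(BJ)/def2-SVP for the gas phase; free energy is meant at 298.15 K, with each molecule as an ideal gas at 1 atm.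

The 2-chlorophenyl member has a reaction energy of -43.1 kcal/mol in electronic energy, the methoxy member one of -45.8 kcal/mol: a difference of 2.7 kcal/mol, and the methoxy member lies lower.

In free energy, -40.2 kcal/mol is computed as the reaction energy of the 2-chlorophenyl member, -41.8 kcal/mol as that of the methoxy member; the difference comes to 1.6 kcal/mol, and the lower value belongs to the methoxy member.

The difference, the methoxy member's reaction energy less the 2-chlorophenyl member's, is itself a reaction energy: that of a formal exchange, the methoxy member's reaction run forwards and the 2-chlorophenyl member's run backwards.

The step from electronic energy to free energy changes the reaction energy of the 2-chlorophenyl member by +2.9 kcal/mol and that of the methoxy member by +4.0 kcal/mol; the difference was -2.7 kcal/mol and becomes -1.6 kcal/mol: a change of 1.1 kcal/mol.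

In this class, where 121 pairs of 108 reactions are counted, one reaction energy shifts by 3.9 kcal/mol and a pair's difference by 0.7 kcal/mol (median sizes); in eight pairs out of ten the difference changes by 1.1 kcal/mol at most; of 82 pairs with a lower member in electronic energy, that member is still the lower in free energy in 79, the other one in none, and the call is too close in 3; this pair was itself counted for the class.

If a pair is a new one of this class, the difference in free energy can be put equal to the one in electronic energy, a rule that is off by 1.1 kcal/mol or less eight times out of ten; in 79 of the 82 ranked pairs the lower member stays the same; single reaction energies are shifted at least twice as much, 3.9 kcal/mol against 0.7 kcal/mol in the median; the accuracy of the harmonic treatment is not what these counts test.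

In this pair the difference changes by 1.1 kcal/mol, within the rule's 1.1 kcal/mol; the ranking is the same both times: the methoxy member lies lower in electronic energy and in free energy.

How often such an estimate holds was counted on some computed cases of the class; for further cases it may hold less often.

The electronic reaction energies are better taken from ωB97M-V/def2-TZVP, which on the same geometries gives -51.8 kcal/mol for the 2-chlorophenyl member and -54.4 kcal/mol for the methoxy member.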